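`C[Si](C)(C)Cc1ccc[n:2][c:6]1[N:9]=[N+:1]=[N-:3]>>C[Si](C)(C)Cc1ccc[n:2]2[c:6]1[n:9][n:1][n:3]2`

`c1cc(-c2ccoc2)[c:6]([N:9]=[N+:1]=[N-:3])[n:2]c1>>c1cc(-c2ccoc2)[c:6]2[n:9][n:1][n:3][n:2]2c1`

Read from left to right, both reactions drawn here are of one class: each is an azide-tetrazole ring closure.

Both reactions start from the same core: a pyridine with an azide on the ring carbon C6, right beside the ring nitrogen N2. The azide is a chain of three nitrogens, with N9 on the ring, N1 in the middle and N3 at the free end. As drawn, it carries a plus charge on N1 and a minus charge on N3. In both reactions the free end bonds to the pyridine nitrogen: N2-N3 forms and a ring closes. Nothing breaks as drawn, and C6-N9 gains double-bond character in the same step.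

The two differ at one place, the other ring carbon bonded to C6. The (trimethylsilyl)methyl member has a methylene there, and that methylene carries a silicon with three methyl groups. The 3-furyl member has a furan ring there, joined through a carbon with one carbon between it and the furan oxygen. The changed group sits next to C6, on a carbon whose own bonds stay as drawn.

Each product is a neutral fused bicycle: the six-membered pyridine ring shares an edge with a new five-membered ring of four nitrogens and one carbon. Each product keeps its group on the same carbon.

The zero of both barriers is the reactant at its lowest located minimum; no lower barrier is named where the two lie within 1.0 kcal/mol; every barrier below is computed at B3LYP-D3(BJ)/def2-SVP in the gas phase; both kinds of energy are computed on one set of geometries, optimised at B3LYP-D3(BJ)/def2-SVP, with the harmonic frequencies from there; for the free energies every molecule counts as an ideal gas at 1 atm and 298.15 K.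

In electronic energy, the (trimethylsilyl)methyl member has a barrier of 20.0 kcal/mol and the 3-furyl member one of 18.4 kcal/mol: the 3-furyl member has the lower barrier, by 1.6 kcal/mol.

The (trimethylsilyl)methyl member's barrier stands at 20.3 kcal/mol and the 3-furyl member's at 19.1 kcal/mol in free energy, a gap of 1.2 kcal/mol with the 3-furyl member as the lower.

From electronic energy to free energy the (trimethylsilyl)methyl member's barrier moves by +0.3 kcal/mol and the 3-furyl member's by +0.7 kcal/mol; the gap between the two, counted as the 3-furyl member's barrier less the (trimethylsilyl)methyl member's, changes from -1.6 kcal/mol to -1.2 kcal/mol, by 0.4 kcal/mol.

Taking the counted pairs of the class together, 442 pairs of 386 reactions, the sizes of the moves have these medians: 0.3 kcal/mol for a barrier, 0.1 kcal/mol for a gap; for eight of ten gaps the move is 0.3 kcal/mol or less; where the gap is called in electronic energy, in 85 pairs, the order holds in free energy in 82, turns in none and is too close to call in 3; this pair is among those counted.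

If a further pair of this class is in question, carry the gap over from electronic energy to free energy unchanged and allow 0.3 kcal/mol, which covers eight cases of ten; against a gap's 0.1 kcal/mol, a barrier's own median move is 0.3 kcal/mol: twice as much or more; these numbers are on the change of the kind of energy alone, not on how true the harmonic treatment is.

Here the gap moves by 0.4 kcal/mol, which is beyond the allowance of 0.3 kcal/mol; the 3-furyl member has the lower barrier in electronic energy and in free energy alike: the order holds.

How often such an estimate holds was counted on some computed cases of the class; for further cases it may hold less often.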